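Notes for later, on this step: `C[N:6](N)[CH2:1][CH:3](N)[OH:4]>>C[N:6](N)[CH:3](N)[CH2:1][OH:4]`.

The forecaster thought at once of two substituents trading places across the carbon-carbon bond. Drawn out, C1-N6 and C3-O4 break, and C3-N6 and C1-O4 form. C1 is a methylene carbon bearing N6, which also carries a methyl group and an amino group. C3 carries an amino group and O4 as its hydroxyl. In the product C3 holds the amino group and N6, and C1 holds O4 as a hydroxyl group.

The forecaster reasoned that both heteroatoms must bridge the two carbons at once. It argued that this double shift would be poorly matched in orbital phase and very costly. Donation from the nitrogens into the carbons should ease that cost only somewhat. The forecaster judged the two ends to differ little in stability. It concluded that the step should be close to thermoneutral and that the saddle point should sit midway. It expected a symmetric, central transition state. It pictured C1-N6 and C1-O4 as stretched, partial bonds in the bridge.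

Now the calculation, geometry first. The two bonds that must break begin with C1-N6 measuring 1.46 Å at the reactant end of the path and C3-O4 measuring 1.41 Å. At the saddle point the optimised structure has C1-N6 measuring 2.09 Å at the transition state. The forecast of 2.05 Å for C1-N6 came out 0.04 Å too short, which counts as a hit. The new partner of the oxygen comes next, and the saddle point holds C1-O4 measuring 1.85 Å. The forecast of 2.05 Å for C1-O4 came out 0.20 Å too long. Comparing the two contacts of O4, C3-O4 at the transition state, 2.11 Å, is longer than C1-O4, 1.85 Å. For N6 and its new carbon the structure shows C3-N6 measuring 2.50 Å at the transition state, against C3-N6 measuring 1.46 Å at the product end of the path.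

How far has each bond come by this point? Bond orders are Wiberg bond orders in the IAO basis and charges are IAO charges, at B3LYP-D3(BJ)/def2-SVP. On the breaking side, C3-O4 has made 77% of its change in bond order at the transition state, and C1-N6 has made 66% of its change in bond order. On the forming side, C1-O4 has made 43% of its change in bond order, and C3-N6 has made 11% of its change in bond order. In raw values, the bond order of C1-O4 at the transition state, 0.45, is larger than that of C3-N6, 0.13. The forecast of a symmetric transition state does not hold, as C1-O4 is well ahead of C3-N6. At C3, along the path C3-O4 changes before C3-N6. For the path as a whole, the path runs in one stage. As one figure for the balance among the four, the structure has a synchronicity of 0.70 at the transition state. The four forming and breaking bonds have made 49% of their change in bond order on average at the transition state. The blind forecast that the transition state would be central holds: this is a central transition state.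

Now the charges on the two heteroatoms. The oxygen shows -0.55 e on O4 at the reactant end of the path and -0.67 e on O4 at the transition state. The nitrogen shows -0.18 e on N6 at the reactant end of the path and -0.37 e on N6 at the transition state.

What remains is the energy. What follows is electronic energy at ωB97M-V/def2-TZVP on geometries from B3LYP-D3(BJ)/def2-SVP in the gas phase wherever nothing else is named, with each barrier counted from the minimum at the reactant end of the path. The step comes with a reaction energy of -2.6 kcal/mol in electronic energy between the minima at the two ends of the path at ωB97M-V/def2-TZVP//B3LYP-D3(BJ)/def2-SVP in the gas phase. For the climb itself, keeping the structures of the saddle point and of the minima on both sides as B3LYP-D3(BJ)/def2-SVP gave them, the barrier in electronic energy above the minimum at the reactant end of the path in the gas phase is 82.1 kcal/mol at B3LYP-D3(BJ)/def2-SVP, 92.7 kcal/mol at M06-2X/def2-TZVP and 89.8 kcal/mol at ωB97M-V/def2-TZVP. The blind forecast of 62.0 kcal/mol for the barrier in electronic energy above the minimum at the reactant end of the path at ωB97M-V/def2-TZVP//B3LYP-D3(BJ)/def2-SVP in the gas phase came out 27.8 kcal/mol too low.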